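Read as drawn, `CC(=O)Oc1cccc([C:7]#[N+:4][S-:6])c1.Br[C:5]#[CH:2]>>CC(=O)Oc1cccc(-[c:7]2[n:4][s:6][c:5](Br)[cH:2]2)c1` puts a substituted benzene ring on C7 of one molecule and a bromine atom on C5 of the other. The step drawn here, read from left to right, is a 1,3-dipolar cycloaddition of a nitrile sulfide to an alkyne.

The nitrile sulfide `CC(=O)Oc1cccc([C:7]#[N+:4][S-:6])c1` holds a chain of three heavy atoms, C7, N4 and S6, joined to the benzene ring through C7. C7 and N4 are linked by a triple bond. N4 bears a formal positive charge, and S6, bonded to N4 alone, bears a formal negative charge. C7 carries no hydrogen. On the benzene ring an acetate ester group stands meta to C7: its single-bonded oxygen sits on the ring, and one ring carbon lies between the carbon bearing that oxygen and the carbon bearing C7. No bond of the ester group changes in this step. The alkyne `[CH:2]#[C:5]Br` has two carbons joined by a triple bond, and its two ends differ: C5 bears the bromine and C2 bears a hydrogen.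

Two bonds form in this step. C7-C2 joins the carbon bearing the benzene ring to the carbon bearing the hydrogen, and S6-C5 joins the sulfur to the carbon bearing the bromine. C7-N4 and C2-C5, each drawn triple on the left, are bonds of the new ring on the right. The product `CC(=O)Oc1cccc(-[c:7]2[cH:2][c:5](Br)[s:6][n:4]2)c1` has a new five-membered ring, an isothiazole, running C7, N4, S6, C5, C2, with the benzene ring on C7, the bromine on C5 next to S6, and the hydrogen on C2.

Gas phase, electronic energies, barriers from the separated molecules; the geometries come from B3LYP-D3(BJ)/def2-SVP. This step's barrier reads 7.0 kcal/mol at B3LYP-D3(BJ)/def2-SVP and 9.2 kcal/mol at B3LYP-D3(BJ)/def2-TZVP, a move by +2.2 kcal/mol. The class's own record, 322 steps computed alike: a median move of +2.3 kcal/mol, eight of ten from +1.8 kcal/mol to +3.4 kcal/mol: this step lies inside that span. For a next step of this class computed alike: add the class's median to the barrier at B3LYP-D3(BJ)/def2-SVP and allow for 1.1 kcal/mol: in eight of ten or more of these steps the sum lay that near the barrier at B3LYP-D3(BJ)/def2-TZVP. For this step too the sum came within the allowance: 9.3 kcal/mol, 0.1 kcal/mol from its barrier at B3LYP-D3(BJ)/def2-TZVP; with nothing added the two barriers lie 2.2 kcal/mol apart; this step is one of the 322 steps counted.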